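What the forecaster could see was the pair of drawn structures, the bonds that change, and the method to be used; no energy, no distance and no bond order was available to it. The reaction as drawn is `C=C[N+:4]([O-:9])=[CH2:5].[H][H]>>C=C[N:4]([OH:9])[CH3:5]`, and partner A is `C=C[N+:4](=[CH2:5])[O-:9]`, which bears N4, C5 and O9, and partner B is `[H][H]`, which bears Ha and Hb. In partner A the nitrogen N4 bears a formal positive charge, O9 a formal negative charge, C5 is an unsubstituted methylene end, and a vinyl group is the third substituent on N4. The bonds C5-Ha and O9-Hb form, and Hb-Ha breaks. The five reacting atoms C5, N4, O9, Hb and Ha make up a ring at the transition state.

The forecaster reasoned that the negative oxygen end would draw one hydrogen atom toward it, while the carbon end would accept the other. It thought that the hydrogen molecule should be a poor reaction partner, since its bond was thought to be strong and its orbitals a poor match for those of the dipole. The barrier was therefore expected to lie above that of an ordinary cycloaddition with an alkene. The vinyl group should, in the forecaster's view, change this only slightly. For the geometry, the forecaster argued that oxygen should be the more basic end, so that the oxygen-hydrogen contact would be the shorter of the two new ones. With both new bonds expected to be partly made and the old one partly broken, the forecaster judged that the transition state would lie in the middle of the path.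

Turning to the optimised saddle point, the carbon end comes first, with C5-Ha measuring 1.68 Å at the transition state. The forecast of 1.55 Å for C5-Ha was 0.13 Å too short, which counts as a hit. At the oxygen end the structure has O9-Hb measuring 1.38 Å. On this second distance, the forecast of 1.30 Å for O9-Hb was 0.08 Å too short, which counts as a hit. The bond within partner B appears with Hb-Ha measuring 0.77 Å at the reactant end of the path and Hb-Ha measuring 0.97 Å at the transition state.

How high the saddle point stands is the next question, and a convention is needed for it: what follows is electronic energy at ωB97M-V/def2-TZVP on geometries from B3LYP-D3(BJ)/def2-SVP in the gas phase wherever nothing else is named, with each barrier counted from the complex of the two partners. The calculation gives a barrier of 24.2 kcal/mol in electronic energy above the complex of the two partners at ωB97M-V/def2-TZVP//B3LYP-D3(BJ)/def2-SVP in the gas phase. The blind forecast of 30.0 kcal/mol for the barrier in electronic energy above the complex of the two partners at ωB97M-V/def2-TZVP//B3LYP-D3(BJ)/def2-SVP in the gas phase was 5.8 kcal/mol too high. The other end of the path is described by a -37.1 kcal/mol reaction energy in electronic energy between the minima at the two ends of the path at ωB97M-V/def2-TZVP//B3LYP-D3(BJ)/def2-SVP in the gas phase.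

There remains the place of the saddle point along the path, which is read from bond orders; bond orders are Wiberg bond orders in the IAO basis and charges are IAO charges, at B3LYP-D3(BJ)/def2-SVP. For the new bond at carbon, C5-Ha has covered 38% of the way to its product bond order at the transition state, and for the one at oxygen, O9-Hb has covered 43% of the way to its product bond order. For the bond that is given up, Hb-Ha has covered 47% of the way to its product bond order. Over all three, on average the three forming and breaking bonds stand at 42% of their change in bond order, and the analysis assigns a synchronicity of 0.94 at the transition state. As to the position, the blind forecast that the transition state would be central holds: the transition state is central.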